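In `O[C:6](O)=[O:5].N/[CH:7]=[CH:3]\O>>N[C@@H:7]1[C:6](O)(O)[O:5][C@@H:3]1O`, which bonds have to be made and broken, and how far apart do the barriers of this step lie when they are counted in two ways?

What changes in this step is this: a carbon-carbon bond forms, a carbon-oxygen bond forms, a carbon-carbon double bond becomes a single bond and a carbon-oxygen double bond becomes a single bond; the class of this step holds steps that start from two molecules, taken from a public data set and computed anew, that share one pattern of such changes with it. The class takes in which changing bonds share an atom and leaves out all else in a structure; in size the members go up to 10 non-hydrogen atoms.

By their labels, the two new bonds are these: C6-C7 forms, and O5-C3 forms. In the same step C3-C7 drops to a single bond, and C6-O5 drops to a single bond. One partner is carbonic acid, whose carbon C6 carries two hydroxyl groups and the double bond to O5; O5 carries nothing else. The other partner is a two-carbon alkene with the double bond C3-C7, where C7 carries an amino group and a hydrogen, and C3 carries a hydroxyl group and a hydrogen. Each new bond joins an end of the double bond in one partner to an end of the double bond in the other. The product is a four-membered ring, an oxetane, with O5 as its ring oxygen. C6 now bears two ring bonds and its two hydroxyl groups, while C7 and C3 each bear two ring bonds, a hydrogen and their amino or hydroxyl group, and both are stereocentres as drawn.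

Measured from the separated molecules, the two barriers share one level, B3LYP-D3(BJ)/def2-SVP, which also gave geometries and harmonic frequencies; each gas counts as ideal, 1 atm, 298.15 K; in this class two molecules meet at the saddle point. The Gibbs free energy of activation is the electronic barrier plus the changes in zero-point energy and thermal enthalpy, plus the entropy term, which is minus the temperature times the change in entropy. +11.8 kcal/mol: that is the correction of this step, whose barrier is 54.2 kcal/mol in electronic energy and 66.0 kcal/mol in free energy. At the saddle point the two partners travel and tumble as one body; the free motion that is lost shows in the entropy term, +12.3 kcal/mol by itself. 181 steps of the class are counted: their median correction is +13.7 kcal/mol, and four of five run from +12.1 kcal/mol to +15.3 kcal/mol; this step's correction lies under that range. For a further step of the class: its electronic barrier plus 13.7 kcal/mol, margin 1.6 kcal/mol: enough in at least four of five counted steps. Applied here the rule yields 67.9 kcal/mol, the calculation 66.0 kcal/mol; that leaves 1.9 kcal/mol, which is outside the margin.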